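`O=[C:8]1[C@H:2]2[C@@H](c3ccc(C(F)(F)F)cc3)C[C@H:6]([CH:9]=[CH:4]2)[O:7]1`

Beside the reacting atom C2 stands a ring carbon bearing a para-trifluoromethylphenyl group, and beside the reacting atom C6 stands a methylene group, as the labelled drawing of the step has it: `O=[C:8]1[C@H:2]2[C@@H](c3ccc(C(F)(F)F)cc3)C[C@H:6]([CH:9]=[CH:4]2)[O:7]1>>O=[C:8]=[O:7].FC(F)(F)c1ccc([C@H]2C[CH:6]=[CH:9][CH:4]=[CH:2]2)cc1`. The step drawn here, read from left to right, is a retro-Diels-Alder loss of carbon dioxide from the bicyclic adduct of a 2-pyrone and an alkene.

The left side is one molecule, a bicycle of three six-membered rings that share the bridgehead carbons C2 and C6, each with one hydrogen. Three bridges join these two carbons. One is the ester bridge, with the carbonyl carbon C8 on C2 and the ring oxygen O7 on C6. The second is the alkene bridge, with C4 on C2 and C9 on C6. The third is the saturated pair of carbons named above, which carries the aryl group.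

The right side is two separate molecules. One is carbon dioxide, built from C8, O7 and the carbonyl oxygen. The other is a cyclohexadiene with six ring carbons, and C2 and C6 are the two ends of its diene unit, each now an alkene carbon with one hydrogen.

Two bonds break: C2-C8, a carbon-carbon bond, and C6-O7, a carbon-oxygen bond. No atom gains a partner it lacked on the left. C2-C4 rises to a double bond, and C9-C6 rises to a double bond. C4-C9 drops to a single bond. O7-C8 rises to a double bond.

Only the level of the energy changes: the geometries are those of B3LYP-D3(BJ)/def2-SVP; all energies are electronic energies in the gas phase; by reaction energy is meant the difference between the separate, relaxed molecules of the two sides. From M06-2X/def2-TZVP to ωB97M-V/def2-TZVP this step's reaction energy goes from -3.5 kcal/mol to -2.0 kcal/mol, a shift of +1.5 kcal/mol. In this class, with 384 steps counted, the median shift is +1.8 kcal/mol and eight of ten fall between +1.4 kcal/mol and +2.4 kcal/mol; among those counted, this step lies inside that span. For a further step in this class, the class's rule gives its reaction energy at ωB97M-V/def2-TZVP as the one at M06-2X/def2-TZVP plus 1.8 kcal/mol, give or take 0.6 kcal/mol, as far as that span reaches from the median; such a margin covers the move from one level to the other and says nothing of the error left at the second. Applied to this step, the rule turns -3.5 kcal/mol into -1.7 kcal/mol (plus 1.8 kcal/mol); at ωB97M-V/def2-TZVP the calculation gives -2.0 kcal/mol, a gap of 0.3 kcal/mol, inside the margin.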